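Student: How high is the barrier for opening this three-membered ring, and what does the transition state look like?

Tutor: Let us begin as somebody would who has only the drawings. The forecaster thought of a ring opening joined to the move of a hydrogen atom. The reactant is `[H]/[N:8]=[C:5](\N)[C:3]1(O)N[C:6]1(C)[OH:7]` and the product is `C[C:6](N[C:3](O)=[C:5](N)[NH2:8])=[O:7]`. In the drawings, C3-C6 breaks, which opens the three-membered ring. The hydroxyl hydrogen leaves its oxygen, that is, O7-H7 breaks. A new bond, N8-H7, forms at the imine nitrogen. Count the reacting atoms round, O7, C6, C3, C5, N8 and H7, and you find a ring of six.

Now to the forecaster's reasoning on the barrier. The forecaster reasoned that opening the small ring should help the step along. It reasoned that the new carbonyl group of an amide would place the product below the reactant in energy. The forecaster thought that N8 would take up the hydrogen readily, and that the ring would keep N8 close to H7. Against this, the forecaster judged that a hydroxyl group should give up its hydrogen poorly when no base is present. It reasoned that reorganising several bonds in a neutral molecule would carry a cost of its own. From these two sides the forecaster inferred its value for the barrier.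

On the geometry, the forecaster argued from the energy released. The forecaster reasoned that the transition state should look like the reactant, so it expected an early one. C3-C6 was expected to be clearly stretched. O7-H7 was expected to be only slightly lengthened, and the forecaster pictured H7 still closer to oxygen than to nitrogen.

Next comes the calculation, beginning with geometry. At the start it gives an O7-H7 distance of 0.99 Å at the reactant end of the path and a C3-C6 distance of 1.52 Å. The saddle point shows N8-H7 at 1.17 Å and O7-H7 at 1.34 Å and C3-C6 at 1.70 Å at the transition state. So the guess that H7 would still be closer to oxygen than to nitrogen does not hold. To say how far each bond has come we need a convention: by bond order is meant the Wiberg bond order in the IAO basis, by charge the IAO charge, at B3LYP-D3(BJ)/def2-SVP. On that scale, O7-H7 has made 57% of its change in bond order at the transition state, and C3-C6 has made 31% of its change in bond order. For all three bonds, on average the three forming and breaking bonds stand at 49% of their change in bond order.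

Now the energies, and again a convention: energies are given in electronic energy at ωB97M-V/def2-TZVP//B3LYP-D3(BJ)/def2-SVP in the gas phase, unless something else is named, and a barrier is counted from the minimum at the reactant end of the path. The calculation gives a barrier of 14.3 kcal/mol in electronic energy above the minimum at the reactant end of the path at ωB97M-V/def2-TZVP//B3LYP-D3(BJ)/def2-SVP in the gas phase. For the whole step it gives a reaction energy of -13.2 kcal/mol in electronic energy between the minima at the two ends of the path at ωB97M-V/def2-TZVP//B3LYP-D3(BJ)/def2-SVP in the gas phase.

That leaves the verdicts, item by item. On the barrier: the blind forecast of 26.0 kcal/mol for the barrier in electronic energy above the minimum at the reactant end of the path at ωB97M-V/def2-TZVP//B3LYP-D3(BJ)/def2-SVP in the gas phase came out 11.7 kcal/mol too high. On the oxygen-hydrogen distance: the blind forecast of 1.12 Å for O7-H7 at the transition state came out 0.22 Å too short. On the ring bond: the forecast of 1.98 Å for C3-C6 came out 0.28 Å too long. On the place of the transition state along the path: the blind forecast that the transition state would be early does not hold: the transition state is central.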